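A: The forecaster pictured a four-membered ring with a carbonyl carbon as the centre of the matter.

B: Put the step in front of us before we go on.

A: Here it is, as drawn: `O=[C:6]1[CH:3]=[C:1](C(F)F)[C@@H:8]1Cl>>O=[C:6]=[CH:3]/[C:1](C(F)F)=[CH:8]\Cl`

B: Read the left side for me, atom by atom.

A: The ring runs C6, C3, C1, C8 and back to C6. C6 carries the carbonyl oxygen and C3 carries a hydrogen. C1 carries the difluoromethyl group. C8 is the saturated ring carbon, with a hydrogen and the chlorine on it.

B: And what has changed on the right side?

A: The ring is gone, and an open chain stands in its place. C6-C8 breaks. C6-C3 rises to a double bond, which leaves C6 with two double bonds, one to oxygen and one to C3. C1-C8 rises to a double bond, and C3-C1 drops to a single bond. The chlorine stays on C8 and the difluoromethyl group stays on C1.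

As drawn, from left to right, this step is an electrocyclic ring opening of a cyclobutenone to a vinylketene.

B: Then the substituents. What did the forecaster make of the chlorine?

A: The forecaster reasoned, mistakenly, that C8 would turn its chlorine outward as the ring opens; the drawn product has the chlorine cis to C3, which means an inward turn. The forecaster argued that the lone pairs of the chlorine should favour the outward sense of rotation. On that reasoning, the supposed outward turn should bring the barrier under that of the unsubstituted ring.

B: And the difluoromethyl group on C1?

A: The forecaster judged that group to be inductively withdrawing. Its carbon would keep a double bond that migrates, so the forecaster expected a small and slightly unfavourable effect on the barrier. That effect should offset part of the supposed benefit from the chlorine.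

B: Where did that leave the height of the climb?

A: The forecaster concluded that the barrier would lie somewhat under that of the unsubstituted ring.

B: And the saddle point?

A: The forecaster expected a central transition state. The breaking bond should be stretched beyond a normal single bond and should stop short of separation.

B: Now the calculation. Start with the bond that breaks. What are its lengths?

A: The optimised structures have a C6-C8 distance of 1.57 Å at the reactant end of the path and a C6-C8 distance of 2.15 Å at the transition state. The forecast of 2.05 Å for C6-C8 is 0.10 Å shorter than the calculated value and counts as a hit.

B: On to the energies. What is the convention?

A: The level is B3LYP-D3(BJ)/def2-TZVP//B3LYP-D3(BJ)/def2-SVP in the gas phase and the energies are given in electronic energy, unless something else is named; a barrier is counted from the minimum at the reactant end of the path.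

B: How do the two ends of the path compare?

A: For the two ends, the calculation gives a -10.3 kcal/mol reaction energy in electronic energy between the minima at the two ends of the path at B3LYP-D3(BJ)/def2-TZVP//B3LYP-D3(BJ)/def2-SVP in the gas phase.

B: What happens once a medium surrounds the molecule?

A: Going from the gas phase to a conductor-like polarizable continuum model of toluene at B3LYP-D3(BJ)/def2-SVP, in electronic energy, moves the barrier, counted from the reactant at its lowest located minimum, by 0.7 kcal/mol, which counts as about the same, and going from the gas phase to the SMD (solvation model based on density) continuum model of toluene at B3LYP-D3(BJ)/def2-SVP, in electronic energy, raises the barrier, counted from the reactant at its lowest located minimum, by 1.4 kcal/mol.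

B: And with the other solvent?

A: Going from the gas phase to a conductor-like polarizable continuum model of acetonitrile at B3LYP-D3(BJ)/def2-SVP, in electronic energy, raises the barrier, counted from the reactant at its lowest located minimum, by 1.3 kcal/mol, and going from the gas phase to the SMD (solvation model based on density) continuum model of acetonitrile at B3LYP-D3(BJ)/def2-SVP, in electronic energy, raises the barrier, counted from the reactant at its lowest located minimum, by 1.8 kcal/mol.

B: How high is the climb across the methods?

A: The barrier in electronic energy above the minimum at the reactant end of the path in the gas phase, always with the saddle point and the minima on both sides as optimised at B3LYP-D3(BJ)/def2-SVP, comes to 32.3 kcal/mol at B3LYP-D3(BJ)/def2-SVP, 33.1 kcal/mol at B3LYP/6-31G(d), 36.9 kcal/mol at ωB97X-D/6-311+G(d,p), 37.5 kcal/mol at ωB97X-D/def2-SVP and 31.0 kcal/mol at B3LYP-D3(BJ)/def2-TZVP. The blind forecast of 24.0 kcal/mol for the barrier in electronic energy above the minimum at the reactant end of the path at B3LYP-D3(BJ)/def2-TZVP//B3LYP-D3(BJ)/def2-SVP in the gas phase lies 7.0 kcal/mol under the calculated value.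

B: Now the saddle point itself. How far have the bonds come there?

A: By bond order is meant the Wiberg bond order in the IAO basis, by charge the IAO charge, at B3LYP-D3(BJ)/def2-SVP. Along the breaking bond the structure has C6-C8 with a bond order of 0.40 at the transition state, and C6-C8 has covered 60% of the way to its product bond order.

B: What about the bonds in the chain?

A: The saddle point carries C6-C3 with a bond order of 1.31, C1-C8 with a bond order of 1.30 and C3-C1 with a bond order of 1.43.

B: And the two carbons at the ends of the breaking bond, what charges do they carry?

A: The carbonyl end has C6 with a charge of 0.38 e at the reactant end of the path and C6 with a charge of 0.42 e at the transition state. The chlorine-bearing end has C8 with a charge of -0.15 e at the reactant end of the path and C8 with a charge of -0.25 e at the transition state.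

B: How does the path run overall, and where on it does the saddle point lie?

A: Along the path the bonds change in one stage. On the position of the saddle point, the blind forecast that the transition state would be central holds: the saddle point is central.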